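The bonds to make and break come straight off the drawing `CCOC(=O)[C@H:4]([CH:7]=[CH2:9])[N+:6](C)(C)[O-:5]>>CCOC(=O)/[CH:4]=[CH:7]\[CH2:9][O:5][N:6](C)C`. As drawn, from left to right, this step is a [2,3]-Meisenheimer rearrangement of an allylic amine oxide. C9-O5 forms and C4-N6 breaks. The starting molecule is an ethyl ester. Its C4 is a stereocentre carrying one hydrogen, the ester carbonyl carbon, N6 and a vinyl group, in which C7 is double-bonded to the methylene end C9. N6 carries two methyl groups as well as O5, with a formal positive charge on N6 and a formal negative charge on O5. C7-C4 rises to a double bond, and C9-C7 drops to a single bond. The product is an ethyl ester as well, with no formal charges drawn on it. Its C4 carries one hydrogen and the ester carbonyl carbon and is no longer a stereocentre. The new double bond is drawn cis, with the ester group and C9 on the same side. C9 is a methylene group joined to C7 and O5, and O5 is joined to N6, which carries the two methyl groups. Every barrier here is an electronic energy at B3LYP-D3(BJ)/def2-SVP; barriers are heights above the reactant at its lowest located minimum; no structure was relaxed in a solvent model: each such model acts on the gas-phase geometries as they are. This step's barrier stands at 8.9 kcal/mol in a conductor-like polarizable continuum model of acetonitrile and at 8.0 kcal/mol in the SMD (solvation model based on density) continuum model of acetonitrile, a shift of -0.9 kcal/mol with the change of model. Across the 89 steps counted in this class, the median of the shifts is -1.0 kcal/mol, and -1.5 kcal/mol to -0.8 kcal/mol is the span of eight in ten; this step, itself counted, lies within that span. For a further step that belongs to this class, the class's rule gives that step's barrier in the SMD model of acetonitrile as the one in the conductor-like model of acetonitrile less 1.0 kcal/mol, plus or minus 0.5 kcal/mol (so far does the span reach from its median); the margin takes up the spread of the shift: how near a continuum model comes to a real solvent is another matter. Worked through for this step, 8.9 kcal/mol less 1.0 kcal/mol equals 7.9 kcal/mol, beside 8.0 kcal/mol computed in the SMD model of acetonitrile, so that 0.1 kcal/mol lies between the two, inside the margin; with nothing taken off the gap would be 0.9 kcal/mol. On the same geometries the more reliable ωB97M-V/def2-TZVP puts this step's gas-phase barrier 8.3 kcal/mol higher than B3LYP-D3(BJ)/def2-SVP does.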